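Which bonds are made and broken in `C=[CH:4][CH:3](N)/[C:7](C)=[CH:2]\[NH2:6]>>[H]/[N:6]=[CH:2]/[C:7](C)=[CH:3]/N.C=[CH2:4]`, and what does its barrier come to in two kinds of calculation?

C4-H6 has to be made, and N6-H6 and C3-C4 have to be broken. A carbon-hydrogen bond forms, a carbon-carbon bond breaks, a hydrogen-nitrogen bond breaks, a carbon-carbon single bond becomes a double bond, a carbon-nitrogen single bond becomes a double bond and a carbon-carbon double bond becomes a single bond: this step and the other members of its class, steps that start from one molecule, taken from a public data set and computed anew, share this pattern of bonds. Membership goes by the changing bonds and by which of them share an atom, not by what else the molecule bears; the largest member has 9 non-hydrogen atoms.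

The reactant is an open chain with two amino groups. N6 is the amino group on C2, and H6 is one of its two hydrogens. C2 is doubly bonded to C7, which bears a methyl group. C7 is joined to C3, and C3 bears the second amino group, one hydrogen and C4. C4 is the inner carbon of a vinyl group and carries one hydrogen. H6 passes from N6 to C4, and the vinyl group leaves C3 as ethene, `C=[CH2:4]`. At the saddle point the reacting atoms H6, N6, C2, C7, C3 and C4 form a ring of six atoms. In the same step C2-N6 rises to a double bond, C2-C7 drops to a single bond and C7-C3 rises to a double bond. The other product, `[H]/[N:6]=[CH:2]/[C:7](C)=[CH:3]/N`, is an imine at N6, which now bears one hydrogen, and an enamine at C3.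

On geometries from B3LYP-D3(BJ)/def2-SVP throughout: electronic energies in the gas phase, with barriers from the minimum at the reactant end of the path. This step's barrier is 52.7 kcal/mol at M06-2X/def2-TZVP and 53.3 kcal/mol at ωB97M-V/def2-TZVP: it moves by +0.6 kcal/mol. Among the 30 steps of its class computed alike the median move is +0.4 kcal/mol; between -0.7 kcal/mol and +1.2 kcal/mol lie eight of ten: this step lies inside that span. In the median the class hardly moves, by +0.4 kcal/mol: what matters is the allowance; for a next step of this class computed alike, add the class's median to its barrier at M06-2X/def2-TZVP and allow 1.1 kcal/mol either way for the barrier at ωB97M-V/def2-TZVP: the sum lay that near in eight of ten or more of the steps counted. This step's own barriers, 52.7 kcal/mol at M06-2X/def2-TZVP and 53.3 kcal/mol at ωB97M-V/def2-TZVP, differ by 0.6 kcal/mol; once the median is added the distance is 0.2 kcal/mol (the sum: 53.1 kcal/mol): within the allowance. This step belongs to the 30 steps counted.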